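The 4-nitrophenyl member: `C[N:3]([C:9](c1ccc([N+](=O)[O-])cc1)=[O:4])[SiH:5](C)C>>C/[N:3]=[C:9](\c1ccc([N+](=O)[O-])cc1)[O:4][SiH:5](C)C`

The difluoromethyl member: `C[N:3]([C:9](C(F)F)=[O:4])[SiH:5](C)C>>C/[N:3]=[C:9](\C(F)F)[O:4][SiH:5](C)C`

Read from left to right, both reactions drawn here are of one class: each is a 1,3-shift of a silyl group from nitrogen to oxygen.

The single change between the two structures is the group on C9. In the 4-nitrophenyl member, C9 carries a benzene ring with a nitro group at the para position; in the difluoromethyl member, it carries a carbon bearing two fluorine atoms and one hydrogen. Each reactant is an amide in which C9 is the carbonyl carbon, double-bonded to O4 and single-bonded to N3. N3 also bears a methyl group and a dimethylsilyl group, whose silicon is Si5; besides its two methyl groups, Si5 has one hydrogen.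

The reaction is the same in both members. The Si5-O4 bond forms and the Si5-N3 bond breaks. The N3-C9 bond rises to a double bond, and the C9-O4 bond drops to a single bond. The varied group is bonded directly to C9, the atom that joins N3 and O4. C9 keeps the same three neighbours throughout, and the orders of two of its bonds change as drawn. The varied group therefore stands next to an atom whose bond orders change, and two bonds from each of the atoms that exchange a bond to Si5. Each product is a silyl imidate and an isomer of its reactant: N3 is double-bonded to C9 and keeps its methyl group, while O4 links C9 to Si5.

The barriers are given in electronic energy, in the gas phase; a gap is called only where it is larger than 1.0 kcal/mol; the zero of both barriers is the reactant at its lowest located minimum; no structure is optimised anew for either level: the geometries are those of B3LYP-D3(BJ)/def2-SVP.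

At B3LYP-D3(BJ)/def2-SVP, the 4-nitrophenyl member has a barrier of 15.1 kcal/mol and the difluoromethyl member one of 18.4 kcal/mol; between the two lies a gap of 3.3 kcal/mol, the 4-nitrophenyl member being the lower.

The 4-nitrophenyl member's barrier stands at 13.6 kcal/mol and the difluoromethyl member's at 16.4 kcal/mol at ωB97M-V/def2-TZVP: the two lie 2.8 kcal/mol apart, and the 4-nitrophenyl member has the lower barrier.

Set against B3LYP-D3(BJ)/def2-SVP, ωB97M-V/def2-TZVP moves the 4-nitrophenyl member's barrier by -1.5 kcal/mol and the difluoromethyl member's by -2.0 kcal/mol; the gap, the difluoromethyl member's barrier less the 4-nitrophenyl member's, goes from +3.3 kcal/mol to +2.8 kcal/mol: a move of 0.5 kcal/mol.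

With 244 pairs of 171 reactions of this class counted, a barrier's move has a median size of 2.1 kcal/mol, a gap's move one of 0.4 kcal/mol, and eight of ten gaps move by no more than 0.8 kcal/mol; 162 of the pairs have a gap that is called at B3LYP-D3(BJ)/def2-SVP: at ωB97M-V/def2-TZVP the order is kept in 134 of these, turned round in none and too close to call in 28; the count takes in this pair too.

As for a further pair of this class, the gap at B3LYP-D3(BJ)/def2-SVP carries over to ωB97M-V/def2-TZVP as it is, within 0.8 kcal/mol in eight cases of ten; against a gap's 0.4 kcal/mol, a barrier's own median move is 2.1 kcal/mol: twice as much or more; what is counted is what the change of level does to a pair's gap, not the error of either level.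

This pair's own move of the gap, 0.5 kcal/mol, lies within the 0.8 kcal/mol that covers eight cases of ten; the pair's order holds: the 4-nitrophenyl member has the lower barrier at B3LYP-D3(BJ)/def2-SVP and at ωB97M-V/def2-TZVP.

How often such an estimate holds was counted on some computed cases of the class; for further cases it may hold less often.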